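`[CH:7]#[N+:5][CH2-:3].C[Si](C)(C)[C:9]#[CH:1]>>C[Si](C)(C)[C:9]1=[CH:1][CH:7]=[N:5][CH2:3]1`

`[CH:7]#[N+:5][CH2-:3].FC(F)(F)c1ccc([C:9]#[CH:1])cc1>>FC(F)(F)c1ccc([C:9]2=[CH:1][CH:7]=[N:5][CH2:3]2)cc1`

The two reactions shown share their class: either one, taken from left to right as drawn, is a 1,3-dipolar cycloaddition of a nitrile ylide to an alkyne.

Same in both: the ylide partner on the left-hand side, with the terminal carbon C7 triple-bonded to N5, and N5 bonded to the methylene carbon C3. N5 carries the plus charge and C3 the minus charge. Beside it stands a terminal alkyne, C9 triple-bonded to C1, with C1 carrying the hydrogen. The right-hand side of each reaction is one molecule, a five-membered ring made of C9, C1, C7, N5 and C3, and it carries no formal charges.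

Two new bonds exist on the right: C7-C1 and C3-C9. Each joins a ylide atom to an alkyne atom: C7 to the hydrogen-bearing end, C3 to the substituted end. No bond is gone as drawn. C1-C9 is drawn triple on the left and double on the right, and the carbon-nitrogen link between C7 and N5 is drawn the same way.

Now the one change. In the trimethylsilyl member, C9 carries a trimethylsilyl group, joined through silicon. In the 4-(trifluoromethyl)phenyl member, C9 carries a 4-(trifluoromethyl)phenyl group, joined through a phenyl ring carbon, with the trifluoromethyl group para to that carbon. On both sides the changed group sits directly on an atom whose bonds change: on the alkyne carbon C9 on the left, on the ring carbon C9 on the right.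

Lower means more negative or less positive, and a lower member is named only where the two differ by more than 1.0 kcal/mol; both reaction energies are defined alike: the difference between the separate, relaxed molecules of the two sides, with the left-hand side subtracted; structures are not part of the comparison: reactants and products are those optimised at B3LYP-D3(BJ)/def2-SVP for both levels; the four reaction energies are electronic energies, computed for the gas phase.

For the reaction energy at B3LYP/def2-SVP the calculation returns -80.6 kcal/mol for the trimethylsilyl member and -87.7 kcal/mol for the 4-(trifluoromethyl)phenyl member: a difference of 7.1 kcal/mol, and the 4-(trifluoromethyl)phenyl member lies lower.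

At B3LYP-D3(BJ)/def2-SVP the reaction energy of the trimethylsilyl member is -87.0 kcal/mol and that of the 4-(trifluoromethyl)phenyl member -93.6 kcal/mol; the 4-(trifluoromethyl)phenyl member's reaction energy is the lower of the two, by 6.6 kcal/mol.

Run the 4-(trifluoromethyl)phenyl member's reaction forwards and the trimethylsilyl member's backwards, on paper: the energy of that exchange is the 4-(trifluoromethyl)phenyl member's reaction energy less the trimethylsilyl member's.

The step from B3LYP/def2-SVP to B3LYP-D3(BJ)/def2-SVP changes the reaction energy of the trimethylsilyl member by -6.4 kcal/mol and that of the 4-(trifluoromethyl)phenyl member by -5.9 kcal/mol: the difference goes from -7.1 kcal/mol to -6.6 kcal/mol, a change of 0.5 kcal/mol.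

For this class the count runs over 330 pairs, which draw on 305 reactions: the median sizes are 7.0 kcal/mol for the shift of a reaction energy and 0.7 kcal/mol for the change of a difference; in eight pairs out of ten the change stays at 1.4 kcal/mol or less; a lower member is named at B3LYP/def2-SVP in 218 pairs; at B3LYP-D3(BJ)/def2-SVP that member stays lower in 161, gives way in 1, and the call is too close in 56; this pair was itself counted for the class.

If a pair is a new one of this class, carry the difference at B3LYP/def2-SVP over unchanged; eight times out of ten the difference at B3LYP-D3(BJ)/def2-SVP lies within 1.4 kcal/mol of that; in 161 of the 218 ranked pairs the lower member stays the same; for a single reaction energy the median shift is 7.0 kcal/mol: at least twice a difference's 0.7 kcal/mol; agreement between the two settings is counted; the accuracy of either level is a separate matter.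

In this pair the difference changes by 0.5 kcal/mol, within the rule's 1.4 kcal/mol; and the 4-(trifluoromethyl)phenyl member keeps the lower reaction energy from B3LYP/def2-SVP to B3LYP-D3(BJ)/def2-SVP.

How often such an estimate holds was counted on some computed cases of the class; for further cases it may hold less often.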